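How far has the hydrogen travelled from sulfur to oxygen at the saddle point of this step? I write the step down: `C[C:3](C)=[O+:5][O-:9].CCCCC[SH:2]>>CCCCC[S:2][C:3](C)(C)[O:5][OH:9]`. As drawn, from left to right, this step is an addition of the S-H bond of a single thiol molecule across a carbonyl oxide, computed in the gas phase. I name the molecules: partner A is `C[C:3](C)=[O+:5][O-:9]`, which bears C3, O5 and O9, and partner B is `CCCCC[SH:2]`, which bears S2 and H2.

I read partner A. C3 carries two methyl groups and a double bond to O5. O5 has a positive formal charge, and O9, bonded to it, has a negative one. Partner B is a chain of five carbons ending in S2, and S2 carries H2.

Now the bonds. C3-S2 forms. O9-H2 forms. S2-H2 breaks. C3-O5 drops to a single bond. Both formal charges are gone in the product. So sulfur lands on C3 and H2 lands on O9. Three questions stay open. Do O9-H2 and S2-H2 move as a pair? Does everything happen in one stage? Where does the saddle point lie between the two ends?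

I fix my yardstick. Bond orders are Wiberg bond orders in the IAO basis and charges are IAO charges, at B3LYP-D3(BJ)/def2-SVP.

I go to the saddle point. There I find lengths of 2.64 Å for C3-S2 and 1.53 Å for O9-H2 and 1.47 Å for S2-H2 at the transition state. For scale, I take S2-H2 measuring 1.37 Å at the reactant end of the path and O9-H2 measuring 0.98 Å at the product end of the path. Next I look at the two new bonds: the bond order of C3-S2 at the transition state, 0.25, and that of O9-H2, 0.23, are about the same. The old bond has a bond order of 0.73 for S2-H2 at the transition state. On average the three forming and breaking bonds stand at 24% of their change in bond order. That gives me the hydrogen's position. Now the pair. Along the path O9-H2 and S2-H2 change together. O9-H2 and S2-H2 are about equally far along at the transition state. What about the whole path? Along the path the bonds change in one stage, and the saddle point is early.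

What happens to the charge on the moving hydrogen? H2 carries a charge of 0.10 e on H2 at the reactant end of the path, then a charge of 0.14 e on H2 at the transition state.

I turn to energies. What follows is electronic energy at ωB97M-V/def2-TZVP on geometries from B3LYP-D3(BJ)/def2-SVP in the gas phase, with each barrier counted from the separated molecules, wherever nothing else is named.

What does it cost to bend each partner into shape? The electronic distortion energy of partner A at B3LYP-D3(BJ)/def2-SVP in the gas phase, 10.0 kcal/mol, is larger than that of partner B, 3.6 kcal/mol. The two bent partners meet with an electronic interaction energy of -22.4 kcal/mol between the two distorted partners at the transition state at B3LYP-D3(BJ)/def2-SVP in the gas phase.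

How high is the pass? I start from the complex and get a barrier of 5.5 kcal/mol at ωB97M-V/def2-TZVP//B3LYP-D3(BJ)/def2-SVP in the gas phase, in electronic energy, above the complex of the two partners. The other count comes to a barrier of -2.9 kcal/mol at ωB97M-V/def2-TZVP//B3LYP-D3(BJ)/def2-SVP in the gas phase, in electronic energy, above the separated molecules. Counted from the separated molecules this barrier is negative: the two first bind to a complex 8.4 kcal/mol below them, and the saddle point still lies below where they started.

Where does the step end? It ends with a -42.5 kcal/mol reaction energy at ωB97M-V/def2-TZVP//B3LYP-D3(BJ)/def2-SVP in the gas phase, in electronic energy, between the separate, relaxed molecules of the two sides.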